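Let us begin with what the forecaster had on the board: the structures, the bonds that change, the level and the medium, and no number of any kind from the calculation. We have the same drawing in front of us: `O=C1CC[N+:5](=[CH2:2])[N-:7]1.CO[C:1]#[C:9]C>>CO[C:1]1=[C:9](C)[N:7]2C(=O)CC[N:5]2[CH2:2]1`. The step drawn here, read from left to right, is a 1,3-dipolar cycloaddition of an azomethine imine to an alkyne. Partner A is `[CH2:2]=[N+:5]1CCC(=O)[N-:7]1`, which bears C2, N5 and N7, and partner B is `C[C:9]#[C:1]OC`, which bears C1 and C9.

Let us read the drawing slowly. Partner A is a five-membered ring made of a carbonyl carbon, two methylene groups and two adjacent nitrogens. N5 carries the positive charge and the exocyclic methylene end C2, and N7 carries the negative charge beside the carbonyl carbon. Partner B has the triple bond C1-C9, with a methoxy group on C1 and a methyl group on C9. Two bonds form, C2-C1 and N7-C9. C2-N5 drops to a single bond, and C1-C9 is drawn as a double bond in the product.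

Now we follow the forecaster. The forecaster reasoned that the anionic N7 would push electrons into the alkyne at C9. It expected the N7-C9 contact to lead and the C2-C1 contact to lag. The forecaster thought that the oxygen substituent on C1 would delay that contact further. So the N7-C9 bond should be the shorter of the two at the transition state, and the C2-C1 bond should be the longer one. On the barrier, the forecaster argued that an alkyne would be a poorer partner than an alkene. It reasoned that the linear geometry would have to bend and that bringing two molecules together would add an entropic cost. For the look of the transition state, the forecaster expected a central structure. It reasoned that delocalization into the carbonyl would steady the dipole and that the alkyne would need to distort considerably.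

Now we turn to the calculation. The path runs in one stage, and the saddle point has a single imaginary frequency of 360i cm-1. Let us take the carbon end of the dipole. The optimised structure has C2-C1 at 2.12 Å at the transition state. The forecast of 2.45 Å for C2-C1 was 0.33 Å too long. At the nitrogen end we find N7-C9 at 2.50 Å. The forecast of 2.05 Å for N7-C9 was 0.45 Å too short. For scale, the path closes with C2-C1 at 1.51 Å at the product end of the path and N7-C9 at 1.41 Å.

Next comes the bonding. Bond orders are Wiberg bond orders in the IAO basis and charges are IAO charges, at B3LYP-D3(BJ)/def2-SVP. The two forming bonds show a C2-C1 bond order of 0.34 at the transition state and an N7-C9 bond order of 0.18. In the two multiple bonds of the drawing we read a C2-N5 bond order of 1.40 and a C1-C9 bond order of 2.36. Along the path N7-C9 lags behind C2-C1, with a synchronicity of 0.69 at the transition state. The blind forecast that N7-C9 would lead and be the shorter of the two does not hold. Let us put the forming bonds on a scale. C2-C1 has made 34% of its change in bond order at the transition state, and N7-C9 has made 18% of its change in bond order. On average the two forming bonds stand at 26% of their change in bond order. The blind forecast that the transition state would be central does not hold: this is an early transition state.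

We come to the energies last. For what follows, unless something else is named, an energy here is a free energy (harmonic, 1 M) at PBE0-D3(BJ)/def2-TZVP on geometries from B3LYP-D3(BJ)/def2-SVP in the gas phase and a barrier is counted from the separated molecules. Next we ask what it costs to distort each partner. The electronic distortion energy of partner A at B3LYP-D3(BJ)/def2-SVP in the gas phase, 10.8 kcal/mol, and that of partner B, 11.3 kcal/mol, are about the same. Against that stands an electronic interaction energy of -17.3 kcal/mol between the two distorted partners at the transition state at B3LYP-D3(BJ)/def2-SVP in the gas phase. Over the whole step the calculation gives a -49.7 kcal/mol reaction energy in free energy (harmonic, 1 M) between the separate, relaxed molecules of the two sides at PBE0-D3(BJ)/def2-TZVP//B3LYP-D3(BJ)/def2-SVP in the gas phase. What remains is the height of the climb. On the geometries optimised at B3LYP-D3(BJ)/def2-SVP, the saddle point's and those of the minima on both sides, the barrier in free energy (harmonic, 1 M) above the separated molecules in the gas phase comes to 17.5 kcal/mol at B3LYP-D3(BJ)/def2-SVP, 21.6 kcal/mol at B3LYP-D3(BJ)/def2-TZVP, 23.6 kcal/mol at M06-2X/def2-TZVP, 24.3 kcal/mol at ωB97X-D/def2-TZVP and 20.1 kcal/mol at PBE0-D3(BJ)/def2-TZVP. The blind forecast of 24.0 kcal/mol for the barrier in free energy (harmonic, 1 M) above the separated molecules at PBE0-D3(BJ)/def2-TZVP//B3LYP-D3(BJ)/def2-SVP in the gas phase was 3.9 kcal/mol too high.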